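The bonds to be made in `[H]/[N:7]=[CH:6]\C.C1[CH2:4][CH:2]1[OH:9]>>C[CH:6]([NH2:7])[CH2:4]C[CH:2]=[O:9]` are C4-C6 and H9-N7, and the bonds to be broken are C2-C4 and O9-H9. By its class are meant the steps of two public data sets, computed anew, that share its pattern of bonds formed, broken and changed in order between the same elements. One molecule, `[H]/[N:7]=[CH:6]\C`, is ethanimine, with a carbon-nitrogen double bond between C6 and N7. C6 bears a methyl group and one hydrogen, and N7 bears one hydrogen. The other molecule, `C1[CH2:4][CH:2]1[OH:9]`, is cyclopropanol, a three-membered ring of carbon atoms. C2 is the ring carbon that bears the hydroxyl group, made up of O9 and H9, and one hydrogen. C4 is a ring methylene bonded to C2, and the third ring carbon, an unlabelled methylene, is bonded to both C2 and C4. Neither molecule carries a formal charge as drawn. C2-C4 breaks, and the three-membered ring opens at that bond. C4 keeps its two hydrogens and its bond to the unlabelled methylene, and C4-C6 forms, joining the opened carbon chain to the imine carbon. H9 leaves O9 as O9-H9 breaks and arrives on N7 as H9-N7 forms. C6-N7 drops to a single bond, and C2-O9 rises to a double bond. At the saddle point, the reacting atoms C2, C4, C6, N7, H9 and O9 form a ring of six atoms. The product, `C[CH:6]([NH2:7])[CH2:4]C[CH:2]=[O:9]`, is an open-chain amino aldehyde: C2 is now the aldehyde carbon with one hydrogen, N7 is an amine nitrogen with two hydrogens, and C6 bears the methyl group, one hydrogen, N7 and C4. Barriers from the separated molecules, in electronic energy, in the gas phase, on geometries optimised at B3LYP-D3(BJ)/def2-SVP. From B3LYP/def2-SVP to B3LYP-D3(BJ)/def2-SVP this step's barrier goes from 24.0 kcal/mol to 18.3 kcal/mol: by -5.7 kcal/mol. Among the 130 steps of its class computed alike the median move is -6.7 kcal/mol; between -8.1 kcal/mol and -5.5 kcal/mol lie eight of ten: this step lies inside that span. The barrier at B3LYP/def2-SVP with the class's median added came within 1.4 kcal/mol of the barrier at B3LYP-D3(BJ)/def2-SVP in eight of ten or more of these steps: allow for as much on a next step of the class. For this step the sum is 17.3 kcal/mol and the barrier at B3LYP-D3(BJ)/def2-SVP 18.3 kcal/mol: 1.0 kcal/mol apart, within the allowance; with nothing added the two barriers lie 5.7 kcal/mol apart; this step is itself among the 130 steps counted.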